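`COC(=O)[CH2:4][C:3]1([O:2][C:6](SC)=[S:9])CCC1`

Good, let us take this one from the structures up, and start with what sits on the reacting atoms. The drawn reactant holds a four-membered carbon ring. C3 belongs to that ring, and beyond its ring neighbours it carries O2 and C4. O2 is bonded to C6, which has a methylthio group and a double bond to S9. C4 is the methylene carbon next door; it bears the ester group and H4. Here is the step as drawn: `COC(=O)[CH2:4][C:3]1([O:2][C:6](SC)=[S:9])CCC1>>COC(=O)[CH:4]=[C:3]1CCC1.CS[C:6](=[O:2])[SH:9]`

As drawn, from left to right, this step is a Chugaev elimination.

Now read the changes off the two sides. On the right, the former H4 sits on S9, so H4-S9 forms. H4-C4 breaks, and C3-O2 breaks as well. C4-C3 rises to a double bond, O2-C6 rises to a double bond, and C6-S9 drops to a single bond. You end up with two molecules: one keeps the four-membered ring and the ester group, and the other holds C6, O2, S9 and H4. At the transition state the reacting atoms form a ring of six atoms: H4, C4, C3, O2, C6 and S9. Mark those atoms on your drawing; everything that comes next concerns them.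

Now a word on how to read what comes. Unless the sentence names something else, read every energy as electronic energy at B3LYP-D3(BJ)/def2-SVP in the gas phase and every barrier as measured from the minimum at the reactant end of the path. Bond orders are Wiberg bond orders in the IAO basis and charges are IAO charges.

One bond forms and two break in this step, and you can ask how they share the work. Do they change together or one after the other? Along the path C3-O2 changes before H4-S9, and along the path C3-O2 changes before H4-C4.

Now walk the path. Keep your eye on H4, between C4 and S9, and on C3-O2. The point at 49% of the stretch of the path in which the bonds change has an electronic energy at B3LYP-D3(BJ)/def2-SVP in the gas phase of 32.5 kcal/mol above the minimum at the reactant end of the path, with 1.93 Å for H4-S9 (bond order 0.21), 1.17 Å for H4-C4 (0.67), 2.04 Å for C3-O2 (0.37).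

Where does the transition state lie? The transition state is reached at 59% of the stretch of the path in which the bonds change. And how far have the forming and breaking bonds come there? The three forming and breaking bonds have made 46% of their change in bond order at the transition state, on average: by that measure (under 40% early, over 60% late) it is central; where it lies on the way, in per cent of the stretch, is another measure. Which of them has come furthest at that spot? At the transition state, H4-S9 is less advanced than C3-O2, and at the transition state, H4-C4 is less advanced than C3-O2.

How high is the climb? The saddle point stands at a barrier that comes to 33.2 kcal/mol in electronic energy above the minimum at the reactant end of the path at B3LYP-D3(BJ)/def2-SVP in the gas phase. Right beside it stands a barrier that comes to 39.2 kcal/mol in electronic energy above the minimum at the reactant end of the path at ωB97M-V/def2-TZVP//B3LYP-D3(BJ)/def2-SVP in the gas phase.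

Go on along the path. Look once more at H4-S9, H4-C4 and C3-O2. The point at 97% of the stretch of the path in which the bonds change has an electronic energy at B3LYP-D3(BJ)/def2-SVP in the gas phase of 18.9 kcal/mol above the minimum at the reactant end of the path, with 1.36 Å for H4-S9 (bond order 0.90), 1.98 Å for H4-C4 (0.06), 2.40 Å for C3-O2 (0.04). The path goes on beyond the point at 97% of that stretch: the energy there is still 13.2 kcal/mol above the minimum at the product end of the path. The calculation gives a reaction energy that comes to 5.7 kcal/mol in electronic energy between the minima at the two ends of the path at B3LYP-D3(BJ)/def2-SVP in the gas phase.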